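The bonds that change can be read from the labelled reaction `N#CC[C:6]([S:5][CH2:7][CH:4]=[CH2:9])=[CH2:1]>>N#CC[C:6](=[S:5])[CH2:1][CH2:9][CH:4]=[CH2:7]`. The reactant is an allyl vinyl sulfide whose vinyl carbon also bears a cyanomethyl group; the product is a thioketone with a butenyl chain and the same cyanomethyl group. One bond forms, C1-C9, and one breaks, S5-C7. The reacting atoms form a ring of six atoms at the transition state, in a chair shape.

In e, and in the order reactant end of the path, transition state, product end, the labelled atoms bear these IAO charges, at B3LYP-D3(BJ)/def2-SVP: C1 -0.29, -0.25, -0.25; C6 -0.08, -0.10, -0.01; S5 0.12, -0.04, -0.04; C7 -0.32, -0.25, -0.30; C4 -0.12, -0.13, -0.12; C9 -0.29, -0.23, -0.24. S5 is the sulfur atom that links the allyl methylene group to the substituted vinyl carbon in the reactant and stands as the thiocarbonyl sulfur in the product; in the calculation, on the way to the transition state S5 has become more negative by 0.16 e: the largest such shift among the labelled atoms. By the transition state the larger part of the shift in charge on the labelled atoms has taken place.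

The Wiberg bond orders (IAO basis, at B3LYP-D3(BJ)/def2-SVP) of the bonds that change, again at the reactant end of the path, the transition state and the product end: C1-C9 0.00, 0.41, 0.98; S5-C7 0.96, 0.45, 0.00; C6-S5 1.03, 1.38, 1.88; C7-C4 1.05, 1.46, 1.97; C1-C6 1.91, 1.48, 1.03; C4-C9 1.95, 1.45, 1.03. A synchronicity of 1 would mean that the bonds that form or break (C1-C9 and S5-C7) have all gone through the same share of their change in bond order at the transition state; it is 0.88, and the bonds that only change their order are not counted in it. C1-C9 joins the terminal methylene carbon of the vinyl group to the terminal methylene carbon of the allyl group. The transition state has a single imaginary frequency of 379i cm-1; of the stretching of the two forming and breaking bonds in that mode C1-C9 makes up the largest share, 67%. Two of the changing bonds end at the sulfur atom, one to the allyl methylene carbon and one to the vinyl carbon that carries the cyanomethyl group. Reactant end of the path, transition state, product end: in that order, the sum of the Wiberg orders of the changing bonds that end at one atom: S5 (S5-C7 and C6-S5): 1.99, 1.83, 1.88, the transition state's neither the lowest nor the highest of the three by as much as 0.10. For the passage of the allyl vinyl sulfide through the six-membered chair, the calculation gives a barrier in electronic energy above the reactant at its lowest located minimum at ωB97M-V/def2-TZVP//B3LYP-D3(BJ)/def2-SVP in the gas phase that comes to 24.9 kcal/mol.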